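Let us start at the board with what the forecaster could see: the two drawn molecules, the product, the list of bonds that change, the method and the medium. What it could not see is any number from the calculation. Here is the reaction with its labels: `C/[N+:6]([CH2-:2])=[CH:5]\C#N.COC(=O)[CH:8]=[CH2:4]>>COC(=O)[C@H:8]1[CH2:2][N:6](C)[C@@H:5](C#N)[CH2:4]1`. For names, partner A is `[CH2-:2]/[N+:6](C)=[CH:5]/C#N`, which bears C2, C5 and N6, and partner B is `[CH2:4]=[CH:8]C(=O)OC`, which bears C4 and C8. In partner A, N6 carries a formal positive charge and a methyl group, C2 is a methylene end with a formal negative charge, and C5 bears the cyano group. In partner B, C4 is the open methylene end of the alkene and C8 bears the ester group. The product is a five-membered ring with one nitrogen in it. To get there, C5-C4 forms and C2-C8 forms, and that closes the ring. The path we follow is the endo one, with the ester carbonyl group s-cis to the reacting double bond beside it.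

Now the reasoning from the structures alone. The forecaster pictured a single kinetic step in which both new bonds would be made. It reasoned that partner A would donate electrons into partner B. The forecaster thought that the cyano group on C5 would steady partner A and take away some of its donor ability, so the barrier should stay clear of zero. It reasoned that the unsubstituted C2 would remain strongly nucleophilic. The forecaster expected additions of this type to release a good deal of energy and to have low barriers when counted from the preformed complex. From that release of energy the forecaster inferred that the transition state should come early, with both forming bonds still long. It expected partner A to reach out with its unsubstituted carbon, so C2-C8 should be the shorter of the two contacts and C5-C4 the longer.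

We turn to the optimised saddle point and go bond by bond. On the cyano side we find C5-C4 at 2.31 Å at the transition state. For that contact, the forecast of 2.42 Å for C5-C4 was 0.11 Å too long, which counts as a hit. On the methylene side of partner A the structure has C2-C8 at 2.51 Å. The forecast of 2.22 Å for C2-C8 was 0.29 Å too short. The guess that C2-C8 would be the shorter of the two contacts did not hold. For scale, the ring at the far end of the path has C5-C4 at 1.56 Å at the product end of the path and C2-C8 at 1.58 Å.

How far have the bonds come at the saddle point? A word on conventions before we answer: the bond orders are of Wiberg's kind, in the IAO basis and the charges are IAO charges, at B3LYP-D3(BJ)/def2-SVP. On that scale, C5-C4 has made 26% of its change in bond order at the transition state, and C2-C8 has made 17% of its change in bond order. We can also write down that on average the two forming bonds stand at 22% of their change in bond order. As to where the saddle point lies on the path, the blind forecast that the transition state would be early holds: the transition state is early. The electron flow between the fragments is on the board as well: partner A has given up 0.18 e of charge at the transition state.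

What remains is the height of the climb. We fix the convention once: the level is ωB97M-V/def2-TZVP//B3LYP-D3(BJ)/def2-SVP in the gas phase and the energies are given in electronic energy, unless something else is named; a barrier is counted from the complex of the two partners. The ring closure comes with a reaction energy in electronic energy between the minima at the two ends of the path at ωB97M-V/def2-TZVP//B3LYP-D3(BJ)/def2-SVP in the gas phase that comes to -53.3 kcal/mol. On the geometry's own method we get a 1.7 kcal/mol barrier in electronic energy above the complex of the two partners at B3LYP-D3(BJ)/def2-SVP in the gas phase. With the range-separated functional in the small basis the result is a 2.1 kcal/mol barrier in electronic energy above the complex of the two partners at ωB97X-D/def2-SVP//B3LYP-D3(BJ)/def2-SVP in the gas phase. Our reference value is a 2.2 kcal/mol barrier in electronic energy above the complex of the two partners at ωB97M-V/def2-TZVP//B3LYP-D3(BJ)/def2-SVP in the gas phase. On this height, the blind forecast of 8.0 kcal/mol for the barrier in electronic energy above the complex of the two partners at ωB97M-V/def2-TZVP//B3LYP-D3(BJ)/def2-SVP in the gas phase was 5.8 kcal/mol too high.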